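On seeing the two structures, the forecaster pictured a group transfer through a ring of reacting atoms, in which a hydrogen would cross from nitrogen to the carbonyl carbon. The forecaster reasoned that the polarity of this transfer should be the reverse of the ordinary one. The imine nitrogen would be expected to seek the carbonyl carbon, whereas here it would have to bond to the carbonyl oxygen. The forecaster argued that the hydrogen would have to arrive at carbon with hydride-like character while a weak nitrogen-oxygen single bond would be built. The forecaster concluded that the electronic reorganisation would be poorly supported and that the barrier should be very high for an uncatalysed process. The forecaster judged that the methyl group and the terminal amino group would not help much. The forecaster thought that a strong bond from nitrogen to hydrogen and a carbonyl double bond would be traded for a bond from carbon to hydrogen and a weak nitrogen-oxygen bond. The step was therefore expected to be endothermic, and the transition state was expected to lie late. The nitrogen-oxygen bond should by then be well developed, and the hydrogen should be more than halfway across.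

The drawn structures fix what must happen. In the naming used from here on, partner A is `C/[N:3]=[CH:6]\[NH:1]N`, which bears N1, H1, N3 and C6, and partner B is `[CH2:7]=[O:5]`, which bears O5 and C7. The whole change reads `[O:5]=[CH2:7].C/[N:3]=[CH:6]\[NH:1]N>>C[N:3]([O:5][CH3:7])/[CH:6]=[N:1]/N`. C7-H1 forms and N3-O5 forms, while N1-H1 breaks. Within the chain, C6-N1 rises to a double bond and N3-C6 drops to a single bond; in the carbonyl unit, C7-O5 drops to a single bond. At the transition state the reacting atoms form a ring of six atoms.

The geometry of the saddle point comes next, beginning with the hydrogen in flight. The optimised structure has C7-H1 at 1.22 Å at the transition state, and N1-H1 at 1.57 Å. For the new bond to carbon, the forecast of 1.35 Å for C7-H1 was 0.13 Å too long, which counts as a hit. The other contact between the two molecules joins nitrogen and oxygen, and the calculation places N3-O5 at 2.12 Å. The forecast of 1.75 Å for N3-O5 was 0.37 Å too short.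

How far each bond has come is a question of bond orders. As a convention, the charges are IAO charges and the bond orders are of Wiberg's kind, in the IAO basis, at B3LYP-D3(BJ)/def2-SVP. In these terms N1-H1 stands at 72% of its change in bond order at the transition state, and C7-H1 stands at 67% of its change in bond order. For the heavy-atom bond, N3-O5 stands at 32% of its change in bond order. Along the path N3-O5 lags behind C7-H1. Over the set, on average the three forming and breaking bonds stand at 57% of their change in bond order at the transition state. As to where the saddle point lies on the path, the blind forecast that the transition state would be late does not hold: the transition state is central.

The electrons can be followed across the ring as well: partner A has given up 0.31 e of charge at the transition state. At the carbonyl carbon the calculation finds C7 with a charge of 0.15 e at the reactant end of the path and C7 with a charge of -0.11 e at the transition state.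

There remains the height of the climb. For the energies, barriers are counted from the complex of the two partners; unless something else is named they are given in electronic energy, in the gas phase, at ωB97M-V/def2-TZVP//B3LYP-D3(BJ)/def2-SVP. The two ends of the path are separated by a 20.2 kcal/mol reaction energy in electronic energy between the minima at the two ends of the path at ωB97M-V/def2-TZVP//B3LYP-D3(BJ)/def2-SVP in the gas phase. The saddle point itself stands for a 62.8 kcal/mol barrier in electronic energy above the complex of the two partners at ωB97M-V/def2-TZVP//B3LYP-D3(BJ)/def2-SVP in the gas phase. On that quantity, the blind forecast of 45.0 kcal/mol for the barrier in electronic energy above the complex of the two partners at ωB97M-V/def2-TZVP//B3LYP-D3(BJ)/def2-SVP in the gas phase was 17.8 kcal/mol too low.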